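`[N:5]1([CH2:8][CH2:3][N:7](S(=O)(c2cc3cc(ccc3[nH]2)Cl)=O)[CH2:1][C@@H:6]1[C:9](OC)=O)[C:2](=[O:4])c1ccc(C2=NCCN2C)cc1`

A methyl ester hangs from C6 through C9, a sulfonyl group on N7 leads out to a chlorinated indole, and N5 carries the amide carbon C2, whose far side holds a benzene ring capped by an imidazoline ring with a methyl group on nitrogen. The whole molecule is drawn here: `[N:5]1([CH2:8][CH2:3][N:7](S(=O)(c2cc3cc(ccc3[nH]2)Cl)=O)[CH2:1][C@@H:6]1[C:9](OC)=O)[C:2](=[O:4])c1ccc(C2=NCCN2C)cc1`. No bond forms or breaks: this is a piperazine ring leaving its chair. The moving atoms run around the ring through C6, C1, N7, C3, C8 and N5; C6 is the only ring carbon with a substituent, and C1, C3 and C8 are methylene groups. The origin of both energies and geometries is OrbMol v2, which is a neural network potential. The drawing leaves several matters open. Does the ester on C6 point up from the ring or out along its edge? What shape does the ring reach at the end of the step? Does N7 stay pyramidal as the ring folds, and does N5 stay flat? Does the amide group stay in line with N5 at the top of the climb? How much energy does the fold cost, and where does it end relative to the start? C9 on C6 is axial in the starting chair. The two minima are a chair and a boat-like form. At the transition state the total of the bond angles around N7 comes to 353°; it is about 345° in the chair and about 350° in the boat-like form. At the transition state the angle sum at N5 comes to 359°; it is about 360° in the chair and about 360° in the boat-like form. The tilt about N5-C2, counted from flat, is about 0° at the saddle. Numbers mean gas-phase electronic energy, counted from the starting minimum. The ring crosses a 10.0 kcal/mol barrier. The path was traced from a single starting conformer. The end lies 4.2 kcal/mol above the start, which leaves 5.8 kcal/mol for the reverse step. The potential approximates ωB97M-V/def2-TZVPD. A chair with an axial group need not be the lower of the ring's two chairs. The step ends before the other chair, which was left out.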